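Student: Which bonds have to be made and broken in `N[CH:7]=[O:8].C=[CH:3]CCNC>>C=[C:3](CCNC)[CH:7](N)[OH:8]`, and what barrier does the calculation give for the step?

Tutor: C7-C3 forms, O8-H3 forms, C3-H3 breaks, and C7-O8 drops to a single bond. A carbon-carbon bond forms, a hydrogen-oxygen bond forms, a carbon-hydrogen bond breaks and a carbon-oxygen double bond becomes a single bond: this step and the other members of its class, steps that start from two molecules, taken from a public data set and computed anew, share this pattern of bonds. Membership goes by the changing bonds and by which of them share an atom, not by what else the molecules bear; the largest member has 10 non-hydrogen atoms.

Now the two molecules. One is formamide, `N[CH:7]=[O:8]`: its carbon C7 bears one hydrogen and an amino group, and it carries the double bond to O8. The other, `C=[CH:3]CCNC`, is an open-chain alkene. Its atom C3 is the inner carbon of the double bond, joined to a methylene end. Besides H3, C3 bears a chain of two methylene groups, and that chain ends in a nitrogen with one methyl group and one hydrogen. At the saddle point C3, C7, O8 and H3 form a ring of four atoms. The product is `C=[C:3](CCNC)[CH:7](N)[OH:8]`: C3 now bears C7 in place of H3, and C7 bears a hydroxyl group, O8-H3, beside its amino group and its hydrogen.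

The two barriers told here count from the separated molecules; in this class two molecules meet at the saddle point; all at B3LYP-D3(BJ)/def2-SVP in the gas phase, the geometries and harmonic frequencies too. At absolute zero the vibrations still hold energy, the zero-point energy; its change up to the saddle point corrects the electronic barrier. This step has an electronic barrier of 67.8 kcal/mol; with zero-point energy it stands at 66.7 kcal/mol: a correction of -1.1 kcal/mol. In the 86 steps counted for this class the median correction is -2.0 kcal/mol, four in five from -2.9 kcal/mol to -1.0 kcal/mol; this step's correction lies inside that range. On a further step of the class take 2.0 kcal/mol off the electronic barrier and keep a margin of 1.0 kcal/mol: that held in at least four of five counted steps. The rule's answer for this step is 65.8 kcal/mol, the calculated barrier 66.7 kcal/mol; they part by 0.9 kcal/mol: inside the margin.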